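In `COc1cccc(/[C:7](C)=[S+:6]/[O-:1])c1` the carbon C7 carries a methyl group and an aryl ring with a methoxy group, and it is double-bonded to S6. S6 carries O1, and the drawing puts a formal positive charge on S6 and a formal negative charge on O1. In `FC(F)(F)[C:8]#[CH:3]` the two carbons of the triple bond bear different groups: C8 carries the trifluoromethyl group and C3 carries a single hydrogen.

Which bonds can these two molecules make? C7 and O1 stand at the two ends of the chain through S6, and each end can bond to one carbon of the triple bond, so a ring of five atoms closes. There are two ways round. In the substituted carbon at oxygen path, `COc1cccc(/[C:7](C)=[S+:6]/[O-:1])c1.FC(F)(F)[C:8]#[CH:3]>>COc1cccc([C@:7]2(C)[S:6][O:1][C:8](C(F)(F)F)=[CH:3]2)c1`, C7-C3 forms and O1-C8 forms. In the substituted carbon at carbon path, `COc1cccc(/[C:7](C)=[S+:6]/[O-:1])c1.FC(F)(F)[C:8]#[CH:3]>>COc1cccc([C@@:7]2(C)[S:6][O:1][CH:3]=[C:8]2C(F)(F)F)c1`, C7-C8 forms and O1-C3 forms. In both paths C7-S6 drops to a single bond and C3-C8 drops to a double bond. The reacting atoms of each transition state form a ring of five atoms.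

Which way round should the ends meet? The forecaster reasoned that the trifluoromethyl group would pull density out of the triple bond and leave the larger empty-orbital coefficient on C3. The forecaster took C7 for the more nucleophilic end, probably mistakenly, as in a sulfine that end is usually the oxygen, and so thought that C7 would bond to C3 and that O1 would be better suited to C8. The forecaster argued that the methyl group and aryl ring on C7 would meet the trifluoromethyl group badly in a C7-C8 bond and that this would cost energy. The forecaster judged that this cost would be the main contribution. The forecaster expected that the substituted carbon at oxygen path would have the lower barrier and that the other path would lie above it. Barriers are counted from the separated molecules; unless something else is named they are given in electronic energy, in the gas phase, at ωB97M-V/def2-TZVP//B3LYP-D3(BJ)/def2-SVP. The blind forecast that the substituted carbon at oxygen path would have the lower barrier does not hold: the barrier in electronic energy above the separated molecules at ωB97M-V/def2-TZVP//B3LYP-D3(BJ)/def2-SVP in the gas phase on the substituted carbon at carbon path, 16.7 kcal/mol, is lower than that on the substituted carbon at oxygen path, 18.9 kcal/mol. As for the width of the gap, the blind forecast of 3.0 kcal/mol for the gap by which the substituted carbon at oxygen path would lie below the other, both barriers taken in electronic energy above the separated molecules at ωB97M-V/def2-TZVP//B3LYP-D3(BJ)/def2-SVP in the gas phase, came out 5.2 kcal/mol too large.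

How do the two computed paths stand against each other? The substituted carbon at carbon path is favoured over the substituted carbon at oxygen path, of the paths computed. In numbers, the barrier in electronic energy above the separated molecules at ωB97M-V/def2-TZVP//B3LYP-D3(BJ)/def2-SVP in the gas phase of the substituted carbon at oxygen path lies 2.2 kcal/mol above that of the substituted carbon at carbon path.

How far have the new bonds come at the two transition states? Charges are IAO charges and bond orders are Wiberg bond orders in the IAO basis, at B3LYP-D3(BJ)/def2-SVP. The transition state is early in both paths. Take the pair of new bonds on each branch in turn. C7-C3 has made 31% of its change in bond order at the transition state of the substituted carbon at oxygen path, and O1-C8 has made 28% of its change in bond order. On the other branch of the fork, C7-C8 has made 24% of its change in bond order at the transition state of the substituted carbon at carbon path, and O1-C3 has made 33% of its change in bond order.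

Which atoms carry charges that set the two saddle points apart? The two paths are about the same in the charge on C7 and the charge on O1, all at the transition state. That leaves the two carbons of the former triple bond to compare. The alkyne carbon bonding to C7 shows a charge of -0.22 e on C3 at the transition state of the substituted carbon at oxygen path, and the one bonding to O1 shows a charge of -0.02 e on C8. In those two roles, the alkyne carbons of the other branch show a charge of -0.20 e on C8 at the transition state of the substituted carbon at carbon path and a charge of -0.06 e on C3.

How do the two ring products stand against the separated starting molecules? The reaction energy in electronic energy between the separate, relaxed molecules of the two sides at ωB97M-V/def2-TZVP//B3LYP-D3(BJ)/def2-SVP in the gas phase on the substituted carbon at oxygen path, -52.0 kcal/mol, is higher than that on the substituted carbon at carbon path, -54.4 kcal/mol.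

How do the two paths stand when the barriers are taken with the method that made the geometries? The barrier in electronic energy above the separated molecules at B3LYP-D3(BJ)/def2-SVP in the gas phase on the substituted carbon at oxygen path, 10.0 kcal/mol, is higher than that on the substituted carbon at carbon path, 6.2 kcal/mol.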